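`CC(=O)c1ccc([S@:7](=O)[O:1][CH2:9][C:3]#[C:4]C)cc1`

Take nothing on trust, and begin with what the drawing itself can prove. S7 carries three groups: an aromatic ring, a doubly bonded oxygen, and O1. The ring also bears an acetyl group, para to S7. O1 leads to the methylene carbon C9, C9 is joined to C3, and C3 is triply bonded to C4. C4 carries a methyl group. The reaction as drawn is `CC(=O)c1ccc([S@:7](=O)[O:1][CH2:9][C:3]#[C:4]C)cc1>>CC(=O)c1ccc([S:7](=O)([C:4](C)=[C:3]=[CH2:9])=[O:1])cc1`.

As drawn, from left to right, this step is a [2,3] rearrangement of a propargyl sulfinate to an allenyl sulfone.

Compare the two sides atom by atom. On the right, S7 holds C4 and the aromatic ring, and both of its oxygens are doubly bonded. O1 stands on S7 alone. C4 keeps its methyl group, and C3 now stands between C4 and a methylene end, C9. So C4-S7 forms and C9-O1 breaks. C3-C9 rises to a double bond, O1-S7 rises to a double bond, and C3-C4 drops from a triple to a double bond. The acetyl group and the aromatic ring look identical on both sides. At the transition state the reacting atoms form a ring of five atoms: S7, O1, C9, C3 and C4. That is all the drawing can vouch for; every height and distance has to come from the calculation.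

Two conventions come in here. What follows is electronic energy at B3LYP-D3(BJ)/def2-SVP in the gas phase, with each barrier counted from the minimum at the reactant end of the path, wherever nothing else is named. Bond orders are Wiberg bond orders in the IAO basis and charges are IAO charges.

How far apart do C4 and S7 stand near the start, and what does C9-O1 measure there? Once 2% of the stretch of the path in which the bonds change lies behind, the electronic energy at B3LYP-D3(BJ)/def2-SVP in the gas phase has come to 20.1 kcal/mol above the minimum at the reactant end of the path; C4-S7 measures 2.57 Å (bond order 0.06), C9-O1 measures 1.47 Å (0.90).

Where, then, does the transition state lie? The transition state lies at 40% of the stretch of the path in which the bonds change. What do C4-S7 and C9-O1 measure at that spot? Once 40% of the stretch of the path in which the bonds change lies behind, the electronic energy at B3LYP-D3(BJ)/def2-SVP in the gas phase has come to 33.6 kcal/mol above the minimum at the reactant end of the path; C4-S7 measures 2.27 Å (bond order 0.33), C9-O1 measures 1.87 Å (0.49).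

How high is the barrier? The calculation gives a 33.6 kcal/mol barrier in electronic energy above the minimum at the reactant end of the path at B3LYP-D3(BJ)/def2-SVP in the gas phase, and beside it stands a 32.5 kcal/mol barrier in electronic energy above the minimum at the reactant end of the path at ωB97M-V/def2-TZVP//B3LYP-D3(BJ)/def2-SVP in the gas phase.

A sceptic also asks how to class that transition state: how far have the bond changes come there? Judged by how far the bond changes have come at the transition state, 46% on average (under 40% early, over 60% late), the transition state is central; the per cent of the stretch says where it lies on the way, which is another measure. The path runs in one stage.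

And what do C4-S7 and C9-O1 measure towards the close of the stretch? Once 99% of the stretch of the path in which the bonds change lies behind, the electronic energy at B3LYP-D3(BJ)/def2-SVP in the gas phase has come to 13.3 kcal/mol above the minimum at the reactant end of the path; C4-S7 measures 1.90 Å (bond order 0.67), C9-O1 measures 2.61 Å (0.03).

Note that at 99% of that stretch the path is not yet at its end: the energy there lies 13.5 kcal/mol above the minimum at the product end of the path. The step comes out with a -0.2 kcal/mol reaction energy in electronic energy between the minima at the two ends of the path at B3LYP-D3(BJ)/def2-SVP in the gas phase. A basis as small as def2-SVP describes oxidised sulfur poorly. B3LYP-D3(BJ)/def2-SVP puts this step's reaction energy too high: on the same geometries ωB97M-V/def2-TZVP gives -12.1 kcal/mol.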